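`CC(C)/[C:5](=[C:8](\C)[CH-:7][N+:4]#[C:3]C)[CH3:1]`

One group on C5 is the single change between the two structures. The isopropyl member starts from `C[C:3]#[N+:4][CH-:7]/[C:8](C)=[C:5](\[CH3:1])C(C)C`, the oxazol-2-yl member from `C[C:3]#[N+:4][CH-:7]/[C:8](C)=[C:5](\[CH3:1])c1ncco1`. Both carry one chain: C3, with its methyl group, is triple-bonded to the positively charged N4, then comes C7 with the negative charge, then C8 with its methyl group, double-bonded to C5. C1 is the methyl carbon on C5.

The step as drawn for the isopropyl member is `CC(C)/[C:5](=[C:8](\C)[CH-:7][N+:4]#[C:3]C)[CH3:1]>>CC(C)[C:5](/[C:8](C)=[CH:7]\[N:4]=[CH:3]\C)=[CH2:1]`. H1 moves from C1 to C3: H1-C1 breaks and H1-C3 forms. C1-C5 rises to a double bond, C5-C8 drops to a single bond, C8-C7 rises to a double bond and C3-N4 drops from a triple to a double bond. The oxazol-2-yl member is drawn with these changes at these labels.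

Where does the varied group sit relative to all this? It stands on C5, one atom away from C1, the carbon that loses a bond, and C5 belongs to both C1-C5 and C5-C8. Two matters are open. How high is the barrier with each group? And where does H1 stand between C1 and C3 with each group?

The height comes first. The level is ωB97M-V/def2-TZVP//B3LYP-D3(BJ)/def2-SVP in the gas phase, the energies are given in electronic energy and a barrier is counted from the minimum at the reactant end of the path, unless something else is named. In this pair, going from the oxazol-2-yl member to the isopropyl member raises the barrier in electronic energy above the minimum at the reactant end of the path at ωB97M-V/def2-TZVP//B3LYP-D3(BJ)/def2-SVP in the gas phase by 1.2 kcal/mol, from 12.2 kcal/mol to 13.4 kcal/mol.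

What does the transition state look like in each member? The bond orders are of Wiberg's kind, in the IAO basis, at B3LYP-D3(BJ)/def2-SVP. H1-C1 ends on C1, the neighbour of C5, and this is the bond to take up now, with H1-C3 then beside it. The calculation places H1 between the two carbons: H1-C3 at the transition state of the isopropyl member, 1.44 Å, is longer than H1-C1, 1.29 Å. The oxazol-2-yl member has its own pair of distances: H1-C1 at the transition state of the oxazol-2-yl member, 1.29 Å, is shorter than H1-C3, 1.43 Å.

How far has each bond come? H1-C1 and H1-C3 are about equally far along at the transition state of the isopropyl member, and at the transition state of the oxazol-2-yl member, H1-C1 and H1-C3 are about equally far along. Set side by side, the two members are about the same in the H1-C3 distance, the H1-C1 distance, the share of its change in bond order that H1-C3 has made and the share of its change in bond order that H1-C1 has made, all at the transition state. As for position on the path, the transition state is central in both members.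

Where does each step end? Both products carry C1 as a methylene end on C5 and the former H1 on C3. The reaction energy in electronic energy between the minima at the two ends of the path at ωB97M-V/def2-TZVP//B3LYP-D3(BJ)/def2-SVP in the gas phase for the isopropyl member, -26.7 kcal/mol, is lower than that for the oxazol-2-yl member, -24.3 kcal/mol.

A second pair of barriers closes the comparison. The calculation also has a 9.8 kcal/mol barrier in electronic energy above the minimum at the reactant end of the path at B3LYP-D3(BJ)/def2-SVP in the gas phase for the isopropyl member. Beside it stands a 9.9 kcal/mol barrier in electronic energy above the minimum at the reactant end of the path at B3LYP-D3(BJ)/def2-SVP in the gas phase for the oxazol-2-yl member.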